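Notes to self on this step, `[H]/[N:6]=[C:7](\N)[C:3]1(N)O[CH:2]1C.[H][H]>>C[CH2:2]O[C:3](N)=[C:7](N)[NH2:6]`. Read the drawing before anything else. The reactant `[H]/[N:6]=[C:7](\N)[C:3]1(N)O[CH:2]1C` holds a three-membered ring made of C2, C3 and an oxygen. C2 carries a methyl group and one hydrogen. C3 carries an amino group and the carbon C7. C7 has an amino group of its own and a double bond to N6, which bears one hydrogen. The other reactant is just `[H][H]`, with atoms Ha and Hb.

What has to change to reach `C[CH2:2]O[C:3](N)=[C:7](N)[NH2:6]`? C2-Hb forms and N6-Ha forms. Ha-Hb breaks and C2-C3 breaks, so the small ring is gone in the product while the oxygen stays bonded to both carbons. As drawn, C7-N6 drops to a single bond and C3-C7 rises to a double bond. The reacting atoms Hb, C2, C3, C7, N6 and Ha make a ring of six at the saddle point.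

Now what one would expect from the structures alone. The forecaster reasoned that opening the small ring and the conjugation of the product should bring down the cost of splitting the hydrogen molecule. It thought that this molecule would nevertheless have to be stretched before either end could bond, so a high barrier was expected. The forecaster argued that the cleavage of the ring carbon-carbon bond should create both the electron push toward the imine nitrogen and the acceptor character at the ring carbon, so this bond was expected to be stretched a good deal at the saddle point. The forecaster pictured the hydrogen molecule as still largely intact there, so the new bond from nitrogen to hydrogen should be only partly formed. By share of bond-order change, the carbon-carbon bond was expected to be the further along of the two.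

On to the saddle point geometry. The calculation gives 1.75 Å for C2-Hb and 1.51 Å for N6-Ha and 0.89 Å for Ha-Hb and 2.04 Å for C2-C3 at the transition state. On the ring bond: the forecast of 2.10 Å for C2-C3 is 0.06 Å longer than the calculated value and counts as a hit. On the bond to nitrogen: the forecast of 1.35 Å for N6-Ha is 0.16 Å shorter than the calculated value.

How far has each bond come? A convention to fix for these notes: by bond order is meant the Wiberg bond order in the IAO basis, by charge the IAO charge, at B3LYP-D3(BJ)/def2-SVP on the data set's geometries. For the two breaking bonds the calculation finds that C2-C3 stands at 63% of its change in bond order at the transition state, and Ha-Hb stands at 40% of its change in bond order. For the two forming bonds, N6-Ha stands at 33% of its change in bond order, and C2-Hb stands at 29% of its change in bond order. On the ring bond against the bond to nitrogen: the blind forecast that C2-C3 would be further along than N6-Ha at the transition state holds: at the transition state, N6-Ha is less advanced than C2-C3. The two new bonds to hydrogen can be set side by side: at the transition state, N6-Ha and C2-Hb are about equally far along. Over the whole set, the four forming and breaking bonds have made 41% of their change in bond order on average at the transition state, and the transition state is central. The calculation also gives a synchronicity of 0.83 at the transition state.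

Does the hydrogen molecule look polarised at the saddle point? The calculation shows Hb with a charge of -0.07 e at the transition state and Ha with a charge of 0.07 e. The backbone between C3 and N6 shows a C3-C7 bond order of 1.28 and a C7-N6 bond order of 1.46.

Only now the energies, and their convention comes with them: the level is B3LYP-D3/TZVP in the gas phase and the energies are given in electronic energy, unless something else is named; a barrier is counted from the separate reactants, each as the data set optimised it on its own. The energies are the RGD1 data set's own, at B3LYP-D3/TZVP; the set assigned the saddle point to this reaction with a trained classifier and reports no path followed from it at a DFT level; bond orders and charges are ours, at B3LYP-D3(BJ)/def2-SVP on the data set's geometries. How high is the climb? The calculation gives a 65.8 kcal/mol barrier in electronic energy at B3LYP-D3/TZVP in the gas phase (above the separate reactants, each as the data set optimised it on its own). On the barrier: the blind forecast of 45.0 kcal/mol for the barrier in electronic energy at B3LYP-D3/TZVP in the gas phase (above the separate reactants, each as the data set optimised it on its own) lies 20.8 kcal/mol under the calculated value. How do the two sides compare? The calculation gives a reaction energy of -25.1 kcal/mol in electronic energy at B3LYP-D3/TZVP in the gas phase (between the molecules of the two sides, each as the data set optimised it on its own). For the way back the calculation gives a reverse barrier in electronic energy at B3LYP-D3/TZVP in the gas phase (above the product as the data set optimised it on its own) that comes to 90.8 kcal/mol.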